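The step as drawn, `[O:1]=[CH2:2].C=[C:3](C)[C:7](C)(CC)[NH2:5]>>[H]/[N:5]=[C:7](\C)CC.C=[C:3](C)[CH2:2][OH:1]`, pairs the carbonyl carbon C2, which bears two hydrogens, with an amine whose carbon C7 bears an amino group, a methyl group, an ethyl group and the alkene carbon C3.

The steps of one class all share one pattern of changing bonds between the same elements; in this step a carbon-carbon bond forms, a hydrogen-oxygen bond forms, a carbon-carbon bond breaks, a hydrogen-nitrogen bond breaks, a carbon-nitrogen single bond becomes a double bond and a carbon-oxygen double bond becomes a single bond; the members are steps that start from two molecules, taken from a public data set and computed anew.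

In the steps of one class the same bonds change and the same ones share an atom; the members have at most 10 non-hydrogen atoms.

What are the two molecules? Formaldehyde, `[CH2:2]=[O:1]`, has its oxygen O1 double-bonded to C2, and O1 bears no hydrogen. The primary amine `C=[C:3](C)[C:7](C)([NH2:5])CC` has two hydrogens on its nitrogen N5, and one of them is H5. Next to C7, the alkene carbon C3 bears a methyl group and is double-bonded to a terminal methylene group.

Which bonds change between these atoms? In the carbon skeleton, C3-C7 breaks and C2-C3 forms. Between nitrogen and oxygen, N5-H5 breaks and O1-H5 forms, which carries H5 across from N5 to O1. C7-N5 rises to a double bond, and C2-O1 drops to a single bond.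

What shape do the reacting atoms take at the saddle point? There O1, C2, C3, C7, N5 and H5 form a ring of six atoms.

What comes out of the step? The products are the imine `[H]/[N:5]=[C:7](\C)CC` and the allylic alcohol `C=[C:3](C)[CH2:2][OH:1]`. In the imine, N5 now bears one hydrogen. In the alcohol, C2 is a methylene carbon bonded to C3 and to a hydroxyl oxygen, O1.

On geometries from B3LYP-D3(BJ)/def2-SVP throughout: electronic energies in the gas phase, with barriers from the separated molecules.

The barrier of this step: 49.9 kcal/mol at M06-2X/def2-TZVP; 51.6 kcal/mol at ωB97M-V/def2-TZVP; the move, +1.7 kcal/mol.

Its class, 98 steps computed alike, has a median of +1.6 kcal/mol for that change, with eight of ten from +0.6 kcal/mol to +2.7 kcal/mol: this step lies inside that span.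

An estimate for a next step of the class computed alike: its barrier at M06-2X/def2-TZVP and the class's median on top, 1.1 kcal/mol either way, for the barrier at ωB97M-V/def2-TZVP; eight of ten or more of the counted steps bear that out.

With nothing added this step's barriers at M06-2X/def2-TZVP and at ωB97M-V/def2-TZVP lie 1.7 kcal/mol apart; adding the median gives 51.5 kcal/mol and leaves 0.1 kcal/mol: within the allowance.

The 98 steps counted include this step.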